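Study notes on one step: `N[C:3](=O)[CH2:5][C:6](O)=[O:4]>>N[C:3](=O)[O:4][C:6](O)=[CH2:5]`.

On first sight of these structures the forecaster thought of an acyl shift across three atoms. Note to self: keep the atoms straight, because the labels carry everything here. The reactant is an open chain of three carbons. C3 is the carbamoyl carbon, with the amino group and its own carbonyl oxygen. C5 is the methylene in the middle, and it keeps its two hydrogens throughout. C6 is the acid carbon, with a hydroxyl and the carbonyl oxygen O4. In the product, C3 and C6 are linked through O4 and no longer through C5, and C5 ends as a terminal methylene on C6. So C5-C3 breaks and C3-O4 forms, while C5-C6 rises to a double bond and C6-O4 drops to a single bond. The amino group, the carbonyl oxygen on C3 and the hydroxyl on C6 stay where they are. The reacting atoms form a ring of four atoms: C3, C5, C6 and O4.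

Now the reasoning from the structures alone. The forecaster reasoned that a thermal shift through such a ring would be geometrically forced and electronically disfavoured. The forecaster thought C3 would be a poor migrating group because it could not easily invert. It reasoned that the amide nitrogen would donate into C3 and make that carbon less open to attack by O4. The forecaster argued that the product would be a much less stable isomer because a carbon-carbon single bond would go for a carbon-oxygen single bond and a carbonyl would become an enol. The step should then be strongly uphill and the transition state should resemble the product. The forecaster expected a barrier of the order that such four-centre shifts would need. The forecaster pictured C5-C3 already stretched at the transition state and C3-O4 a little shorter yet still long. The structure should stand on the late side of the path.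

Three things to look up in the calculation, then: the height, the two distances, and how far along the saddle point sits. Height comes first. What follows is electronic energy at M06-2X/def2-TZVP on geometries from B3LYP-D3(BJ)/def2-SVP in the gas phase wherever nothing else is named, with each barrier counted from the minimum at the reactant end of the path.

How high is the saddle point? Keeping the structures of the saddle point and of the minima on both sides as B3LYP-D3(BJ)/def2-SVP gave them, the barrier in electronic energy above the minimum at the reactant end of the path in the gas phase is 71.6 kcal/mol at B3LYP-D3(BJ)/def2-SVP, 72.3 kcal/mol at ωB97M-V/def2-TZVP and 73.0 kcal/mol at M06-2X/def2-TZVP. The blind forecast of 56.0 kcal/mol for the barrier in electronic energy above the minimum at the reactant end of the path at M06-2X/def2-TZVP//B3LYP-D3(BJ)/def2-SVP in the gas phase was 17.0 kcal/mol too low. For the step as a whole the calculation has a reaction energy of 25.4 kcal/mol in electronic energy between the minima at the two ends of the path at M06-2X/def2-TZVP//B3LYP-D3(BJ)/def2-SVP in the gas phase.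

On to the geometry, starting with the new bond to oxygen. The optimised saddle point has a C3-O4 distance of 1.79 Å at the transition state. The forecast of 1.90 Å for C3-O4 was 0.11 Å too long, which counts as a hit. The finished bond in the product shows a C3-O4 distance of 1.38 Å at the product end of the path.

The carbon-carbon bond comes next. The reactant has a C5-C3 distance of 1.54 Å at the reactant end of the path, and the saddle point has a C5-C3 distance of 2.19 Å at the transition state. The forecast of 2.02 Å for C5-C3 was 0.17 Å too short.

Charges and bond orders are the last thing to go through. By bond order is meant the Wiberg bond order in the IAO basis, by charge the IAO charge, at B3LYP-D3(BJ)/def2-SVP. For C3 the calculation pairs a charge of 0.44 e on C3 at the reactant end of the path with a charge of 0.55 e on C3 at the transition state. C5 shows a charge of -0.35 e on C5 at the reactant end of the path alongside a charge of -0.51 e on C5 at the transition state. O4 carries a charge of -0.46 e on O4 at the reactant end of the path and a charge of -0.46 e on O4 at the transition state.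

At the saddle point the two bonds of the shift have a bond order of 0.43 for C3-O4 and a bond order of 0.31 for C5-C3. The two bonds inside the acid end have a bond order of 1.33 for C5-C6 and a bond order of 1.31 for C6-O4. Along the path the bonds change in one stage.

How far has each bond come? C3-O4 has covered 45% of the way to its product bond order at the transition state, and C5-C3 has covered 67% of the way to its product bond order. At the transition state, C5-C3 is further along than C3-O4. On average the two forming and breaking bonds stand at 56% of their change in bond order at the transition state. The blind forecast that the transition state would be late does not hold: the saddle point is central.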